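We have two bonds to make in `C[C:9]#[N+:4][O-:2].O=[N+]([O-])c1ccc([N:8]=[C:5]=O)cc1>>C[c:9]1[n:4][o:2][n:8](-c2ccc([N+](=O)[O-])cc2)[c:5]1=O`: C9-C5 and O2-N8. None has to break outright, C5-N8 drops to a single bond, and C9-N4 drops from a triple to a double bond.

As drawn, from left to right, this step is a 1,3-dipolar cycloaddition of a nitrile oxide to an isocyanate.

This way round at the carbon-nitrogen double bond is one of several ways in which these two partners could add: at either double bond of the isocyanate group, and either way round at each; calculation alone does not settle which way such partners take in an experiment.

Let us read the drawing atom by atom. C9, N4 and O2 are the three atoms of one partner, and C5 and N8 are the two atoms of the other. C9 carries the methyl group, N8 carries the nitrophenyl ring, and C5 keeps its oxygen as a carbonyl group. With C9-C5 and O2-N8 as new bonds, the chain C9, N4, O2, N8, C5 closes a five-membered ring.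

At the saddle point, the reacting atoms form a ring of five atoms. We have that saddle point and the minima on both sides as optimised at B3LYP-D3(BJ)/def2-SVP. The levels PBE0-D3(BJ)/def2-TZVP and ωB97X-D/6-311+G(d,p) are single points on those geometries.

So we have three questions for the board. How far does the barrier shift when we leave the geometry's own level for each of the others? How high is the barrier at each level? And what is the reaction energy at each?

Before we write any energy down, unless something else is named, barriers are counted from the separated molecules and given in electronic energy, in the gas phase, at B3LYP-D3(BJ)/def2-SVP.

We take the two other levels in turn, shifts on the board ahead of the barriers. In electronic energy in the gas phase, the change from B3LYP-D3(BJ)/def2-SVP to PBE0-D3(BJ)/def2-TZVP//B3LYP-D3(BJ)/def2-SVP raises the barrier, counted from the separated molecules, by 2.3 kcal/mol. Next, in electronic energy in the gas phase, the change from B3LYP-D3(BJ)/def2-SVP to ωB97X-D/6-311+G(d,p)//B3LYP-D3(BJ)/def2-SVP raises the barrier, counted from the separated molecules, by 7.4 kcal/mol.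

Now we write the barriers themselves, in the same order, beginning with the geometry's own level. Keeping the structures of the saddle point and of the minima on both sides as B3LYP-D3(BJ)/def2-SVP gave them, the barrier in electronic energy above the separated molecules in the gas phase is 26.7 kcal/mol at B3LYP-D3(BJ)/def2-SVP, 29.0 kcal/mol at PBE0-D3(BJ)/def2-TZVP and 34.1 kcal/mol at ωB97X-D/6-311+G(d,p).

That leaves the two ends of the step, the ring `Cc1non(-c2ccc([N+](=O)[O-])cc2)c1=O` on one side and the two starting molecules on the other. We write down a reaction energy that comes to -8.3 kcal/mol in electronic energy between the separate, relaxed molecules of the two sides at B3LYP-D3(BJ)/def2-SVP in the gas phase. Beside it stands a reaction energy that comes to -11.5 kcal/mol in electronic energy between the separate, relaxed molecules of the two sides at PBE0-D3(BJ)/def2-TZVP//B3LYP-D3(BJ)/def2-SVP in the gas phase. The third entry on the board is a reaction energy that comes to -8.5 kcal/mol in electronic energy between the separate, relaxed molecules of the two sides at ωB97X-D/6-311+G(d,p)//B3LYP-D3(BJ)/def2-SVP in the gas phase.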